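What sits at the reacting atoms in this case? Take the step as drawn: `C[S@+:9]([CH2-:1])[CH2:3][CH2:5]c1ccc(Cl)cc1>>C[S:9][CH3:1].Clc1ccc([CH:5]=[CH2:3])cc1`. S9 carries three carbon groups, namely a methyl group, the methylene C1 and the methylene C3, and it bears the formal positive charge, while C1 bears the formal negative charge. Next to C3 stands C5, which holds H5 and a benzene ring with chlorine para to C5. The step drawn here, read from left to right, is an alpha',beta elimination of a free sulfonium ylide over five centres, the ylide carbon taking the beta hydrogen, giving an alkene and a sulfide. Which atoms are those in your labels? The ylide carbon is C1, and the beta hydrogen is H5, which sits on C5. Now the bonds: the H5-C5 bond breaks and the H5-C1 bond forms, and the C3-S9 bond breaks as well. C5-C3 rises to a double bond. What is new on each side? C1 is now a methyl group on S9, and S9 has lost its formal charge and holds two methyl groups, which makes `CSC` dimethyl sulfide. The new double bond makes `[CH2:3]=[CH:5]c1ccc(Cl)cc1` a para-chlorostyrene, with C3 as its terminal methylene end. Barriers from the reactant at its lowest located minimum, in electronic energy, in the gas phase, on geometries optimised at B3LYP-D3(BJ)/def2-SVP. 8.6 kcal/mol at B3LYP-D3(BJ)/def2-SVP, 12.6 kcal/mol at B3LYP-D3(BJ)/def2-TZVP: this step's barrier moves by +4.0 kcal/mol between the two. The moves of 62 steps computed alike in its class have the median +3.5 kcal/mol; eight of ten of those steps lie between +3.1 kcal/mol and +4.0 kcal/mol: this step lies at the upper edge of that span. The barrier at B3LYP-D3(BJ)/def2-TZVP of a next step computed alike is estimated by its barrier at B3LYP-D3(BJ)/def2-SVP with the class's median added, give or take 0.5 kcal/mol: eight of ten or more of the counted steps lay inside. Taken as it is, this step's barrier at B3LYP-D3(BJ)/def2-SVP misses the one at B3LYP-D3(BJ)/def2-TZVP by 4.0 kcal/mol; after the median is added the sum, 12.1 kcal/mol, stands 0.5 kcal/mol away, within the allowance. This step belongs to the 62 steps counted.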